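`C[C:4]#[N+:9][O-:1].COC[CH:8]=[S:7]`

The drawing places a methyl group on C4 and a methoxymethyl group on C8: `C[C:4]#[N+:9][O-:1].COC[CH:8]=[S:7]>>COC[C@H:8]1[O:1][N:9]=[C:4](C)[S:7]1`. The step drawn here, read from left to right, is a 1,3-dipolar cycloaddition of a nitrile oxide to a thiocarbonyl group. The left side holds two molecules. The nitrile oxide `C[C:4]#[N+:9][O-:1]` has a carbon-nitrogen triple bond, C4-N9, with a formal positive charge on N9 and a formal negative charge on O1. The thiocarbonyl partner `COC[CH:8]=[S:7]` has its carbon-sulfur double bond at S7-C8, and C8 also carries a hydrogen. The right side holds one molecule, `COC[C@H:8]1[O:1][N:9]=[C:4](C)[S:7]1`, a five-membered ring of two carbons, one oxygen, one nitrogen and one sulfur, drawn with no formal charges. Two bonds are new in it: C4-S7 and O1-C8. The drawing shows no bond gone outright. S7-C8 drops to a single bond, and C4-N9 is drawn as a double bond in the product. C8 is a stereocentre in the product, drawn with one defined configuration. Each reaction energy is the difference between the separate, relaxed molecules of the two sides: what the product side has, less what the reactant side has; in this class two molecules become one; geometries, harmonic frequencies and energies are all computed at B3LYP-D3(BJ)/def2-SVP in the gas phase. The correction of this step is +3.8 kcal/mol: its reaction energy is -43.6 kcal/mol in electronic energy and -39.8 kcal/mol with zero-point energy. Every vibration keeps some energy even at absolute zero, its zero-point energy; one molecule made from two has more vibrations than the two had together. Whatever the class, over 22,029 computed steps in which two molecules become one, the largest with 28 non-hydrogen atoms, the corrections have their median at +4.5 kcal/mol; +3.4 kcal/mol to +5.6 kcal/mol holds four in five; without a class to go by, the estimate is the electronic reaction energy plus 4.5 kcal/mol, give or take 1.1 kcal/mol. That count is mostly of cycloadditions, though, and a whole class of any kind can lie outside its margin. Narrowed to this class (71 counted steps) the median correction is +3.1 kcal/mol and four in five fall between +2.5 kcal/mol and +4.1 kcal/mol; this step's own correction lies inside that range. To estimate the reaction energy with zero-point energy of a further step of this class, add 3.1 kcal/mol to its electronic reaction energy and allow 1.0 kcal/mol, that range's farthest reach from its median; such a margin covers the correction alone and says nothing of how accurate either reaction energy is. For this step the count of molecules alone leads to -39.1 kcal/mol, the calculation to -39.8 kcal/mol: a gap of 0.7 kcal/mol, inside the count's margin of 1.1 kcal/mol. With the class's median instead, -43.6 kcal/mol plus 3.1 kcal/mol makes -40.5 kcal/mol, 0.7 kcal/mol away from the computed -39.8 kcal/mol, inside the class's margin of 1.0 kcal/mol; of the two rules neither lands nearer.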